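Reading the groups off `C[N:2](C)[CH2:1][CH:3](C)[OH:7]>>C[N:2](C)[CH:3](C)[CH2:1][OH:7]`: C1 is a methylene carbon carrying the dimethylamino nitrogen N2, and its neighbour C3 carries a methyl group, one hydrogen and the hydroxyl oxygen O7. This step is classed by the bonds that change in it: a carbon-nitrogen bond forms, a carbon-oxygen bond forms, a carbon-nitrogen bond breaks and a carbon-oxygen bond breaks; the other members are steps that start from one molecule, taken from two public data sets and computed anew, that share this pattern. Membership goes by the changing bonds and by which of them share an atom, not by what else the molecule bears; the largest member has 9 non-hydrogen atoms.

The reactant, `C[CH:3]([OH:7])[CH2:1][N:2](C)C`, is an amino alcohol: a tertiary amine and a secondary alcohol on adjacent carbons, seven non-hydrogen atoms in all, five of them carbon. N2 has three carbon neighbours, its two methyl groups and C1; O7 has C3 and its hydrogen. The path between N2 and O7 in the drawing runs through C1 and C3. C1-N2 breaks and C3-O7 breaks. C3-N2 forms and C1-O7 forms. At the saddle point the reacting atoms form a ring of four atoms, C1, N2, C3 and O7 in that order round it. New in the product, `C[CH:3]([CH2:1][OH:7])[N:2](C)C`: C3 now bears the dimethylamino nitrogen beside its methyl group and hydrogen, and C1 is a methylene carbon bearing the hydroxyl oxygen, a primary alcohol next to a tertiary amine.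

One level throughout, B3LYP-D3(BJ)/def2-SVP, gas phase, geometries and harmonic frequencies included; in this class one molecule passes through the saddle point; each barrier is taken from the minimum at the reactant end of the path. A barrier with zero-point energy is the electronic barrier plus the change in the energy that vibrations retain at absolute zero. This step's barrier is 90.6 kcal/mol in electronic energy and 86.9 kcal/mol with zero-point energy: a correction of -3.7 kcal/mol. Counted over 104 of the class's steps, the correction has a median of -4.0 kcal/mol; the middle four fifths reach from -4.6 kcal/mol to -2.8 kcal/mol; the step told here lies inside that range. The rule to carry over: electronic barrier less 4.0 kcal/mol gives the barrier with zero-point energy, within 1.2 kcal/mol for at least four in five counted steps. On this step the rule predicts 86.6 kcal/mol, the calculation finds 86.9 kcal/mol, 0.3 kcal/mol away, inside the margin.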